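`C[S@+:8]([CH2:9][CH:1]=[CH2:7])[CH-:4]c1ccc(C#N)cc1`

Notes to self on this step. Read the structures first. S8 carries a formal plus charge and three carbons: a methyl group, the methylene C9 of an allyl arm, and C4. C4 carries the formal minus charge, one hydrogen and a benzene ring with a cyano group para to it. In the allyl arm C9 is joined to C1, and C1 is double-bonded to the terminal methylene C7. So C4 and C7 sit at the two ends of the chain C4, S8, C9, C1, C7.

The step as drawn: `C[S@+:8]([CH2:9][CH:1]=[CH2:7])[CH-:4]c1ccc(C#N)cc1>>C[S:8][C@@H:4](c1ccc(C#N)cc1)[CH2:7][CH:1]=[CH2:9]`

As drawn, from left to right, this step is a [2,3]-sigmatropic rearrangement of an allylic sulfonium or ammonium ylide.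

Reading across the arrow, C7-C4 forms and C9-S8 breaks. C7-C1 drops to a single bond and C1-C9 rises to a double bond. The methyl group stays on S8, the ring stays on C4, and the drawn product carries no formal charges. The drawing marks S8 as a stereocentre on the left and C4 as one on the right.

Before any numbers, the conventions. The level is B3LYP-D3(BJ)/def2-SVP in the gas phase, the energies are given in electronic energy and a barrier is counted from the minimum at the reactant end of the path, unless something else is named. Also, bond orders are Wiberg bond orders in the IAO basis and charges are IAO charges.

Two pairs of atoms to watch along the path: C7 with C4, and C9 with S8. 25% of the way along the stretch of the path in which the bonds change, the electronic energy at B3LYP-D3(BJ)/def2-SVP in the gas phase lies 4.2 kcal/mol above the minimum at the reactant end of the path; C7-C4 measures 2.90 Å (bond order 0.12), C9-S8 measures 2.24 Å (0.48).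

Where does the transition state lie? The transition state comes at 37% of the stretch of the path in which the bonds change. How high does it stand? The calculation finds a barrier that comes to 4.8 kcal/mol in electronic energy above the minimum at the reactant end of the path at B3LYP-D3(BJ)/def2-SVP in the gas phase. Beside it stands a barrier that comes to 13.3 kcal/mol in electronic energy above the minimum at the reactant end of the path at ωB97M-V/def2-TZVP//B3LYP-D3(BJ)/def2-SVP in the gas phase.

How far have the two bonds moved at that point? At the transition state the two forming and breaking bonds stand, on average, at 35% of their change in bond order; under 40% counts as early and over 60% as late, so it is early; the per cent of the stretch measures something else, the place on the way.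

Do C7-C4 and C9-S8 change together or one after the other? Along the path C7-C4 lags behind C9-S8. Taken one bond at a time, C9-S8 reaches half of its change at 35% of the stretch of the path in which the bonds change, and C7-C4 reaches half of its change at 66% of that stretch.

Back to the same pairs, C7 with C4 and C9 with S8. 98% of the way along the stretch of the path in which the bonds change, the electronic energy at B3LYP-D3(BJ)/def2-SVP in the gas phase lies 24.7 kcal/mol below the minimum at the reactant end of the path; C7-C4 measures 1.64 Å (bond order 0.92), C9-S8 measures 2.87 Å (0.03).

The path goes on beyond the point at 98% of that stretch: the energy there is still 19.4 kcal/mol above the minimum at the product end of the path. The step as a whole has a reaction energy of -44.1 kcal/mol in electronic energy between the minima at the two ends of the path at B3LYP-D3(BJ)/def2-SVP in the gas phase.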